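Notes to self on the fragmentation `C[C:9]1=[CH:4][CH2:7][O:3][C:5](=O)[CH2:6]1>>C[C:9]([CH:4]=[CH2:7])=[CH2:6].O=[C:5]=[O:3]`. What the forecaster could see: the drawn structures, the list of bonds that change, the level of theory and the medium, and the questions asked. What it could see nothing of: any length, any bond order, any energy from the calculation.

The structures first. The reactant `C[C:9]1=[CH:4][CH2:7][O:3][C:5](=O)[CH2:6]1` is a six-membered ring holding an ester group, with a methyl group on C9 and a ring double bond between C9 and C4. The products are the diene `[CH2:7]=[CH:4][C:9](=[CH2:6])C` and carbon dioxide, `O=[C:5]=[O:3]`. As drawn, C6-C5 breaks and C7-O3 breaks. C6-C9 rises to a double bond, C4-C7 rises to a double bond and O3-C5 rises to a double bond. C9-C4 drops to a single bond.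

Now the forecast. The forecaster pictured the ring as the formal adduct of the diene and carbon dioxide, and it reasoned that the ring would come apart in a single pericyclic event. The forecaster judged the methyl group on C9 to be a mild influence that should stabilise the developing diene somewhat. The forecaster thought the ring oxygen counted for more, since the carbon-oxygen bond is polar and O3 would leave as part of a carboxylate-like unit. The carbon-oxygen cleavage was therefore expected to be the more advanced of the two. For the barrier, the forecaster argued that carbon dioxide is a poor partner for a diene and that the adduct should be weakly bound. The release of a stable gas was expected to help the step along, yet the forecaster assumed that strong heating would still be needed. For the geometry, the forecaster reasoned that both breaking bonds should be stretched beyond their normal lengths while still short of being severed. It guessed a length for each bond, and the carbon-carbon value was expected to be the longer one. With both bonds thought to be about midway and the pi system only partly reorganised, the forecaster concluded that the transition state would be central.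

On to the calculated geometry, bond by bond. The carbon-carbon bond starts as C6-C5 at 1.52 Å at the reactant end of the path, and the optimised saddle point has C6-C5 at 1.76 Å at the transition state. For that distance, the forecast of 2.25 Å for C6-C5 came out 0.49 Å too long. The carbon-oxygen bond starts as C7-O3 at 1.43 Å at the reactant end of the path, and at the saddle point the structure shows C7-O3 at 2.22 Å at the transition state. The forecast of 2.05 Å for C7-O3 came out 0.17 Å too short.

Next question: how far has each bond come? One convention to fix for this: by bond order is meant the Wiberg bond order in the IAO basis, by charge the IAO charge, at B3LYP-D3(BJ)/def2-SVP. In those terms C6-C5 stands at 35% of its change in bond order at the transition state, while C7-O3 stands at 72% of its change in bond order. The rest of the ring at that point has C6-C9 with a bond order of 1.27, C4-C7 with a bond order of 1.54 and O3-C5 with a bond order of 1.52, and the old ring double bond appears as C9-C4 with a bond order of 1.36. For the pair of breaking bonds, on average the two breaking bonds stand at 53% of their change in bond order. As to where the saddle point lies, the blind forecast that the transition state would be central holds: the transition state is central.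

Finally the height of the climb. Convention for energies: energies are given in free energy (low modes after Grimme, 1 M) at B3LYP-D3(BJ)/def2-TZVP//B3LYP-D3(BJ)/def2-SVP in the gas phase, unless something else is named, and a barrier is counted from the reactant at its lowest located minimum. The reaction energy comes out as a reaction energy in free energy (low modes after Grimme, 1 M) between the separate, relaxed molecules of the two sides at B3LYP-D3(BJ)/def2-TZVP//B3LYP-D3(BJ)/def2-SVP in the gas phase that comes to -15.8 kcal/mol. For the step itself the calculation finds a 32.9 kcal/mol barrier in free energy (low modes after Grimme, 1 M) above the reactant at its lowest located minimum at B3LYP-D3(BJ)/def2-TZVP//B3LYP-D3(BJ)/def2-SVP in the gas phase. Against this number, the blind forecast of 40.0 kcal/mol for the barrier in free energy (low modes after Grimme, 1 M) above the reactant at its lowest located minimum at B3LYP-D3(BJ)/def2-TZVP//B3LYP-D3(BJ)/def2-SVP in the gas phase came out 7.1 kcal/mol too high. For steps of this kind the more reliable ωB97M-V/def2-TZVP puts the barrier about 9 kcal/mol higher than B3LYP-D3(BJ)/def2-TZVP does. ωB97M-V/def2-TZVP also gives this step a reaction energy of -10.3 kcal/mol in free energy.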